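I look at the drawn structures first. The phenyl member is `C[C:8](c1ccccc1)=[N+:2]=[N-:4].FC(F)(F)[C:7]#[CH:6]>>C[C@@:8]1(c2ccccc2)[N:2]=[N:4][CH:6]=[C:7]1C(F)(F)F`. The ethyl member is `CC[C:8](C)=[N+:2]=[N-:4].FC(F)(F)[C:7]#[CH:6]>>CC[C@@:8]1(C)[N:2]=[N:4][CH:6]=[C:7]1C(F)(F)F`. On the left of each stand a diazo compound and a terminal alkyne. C8 is the diazo carbon, bonded to N2, and N2 is bonded to the terminal nitrogen N4. In the phenyl member C8 carries a methyl group and a phenyl ring. In the ethyl member C8 carries a methyl group and an ethyl group. On the alkyne, C7 carries the trifluoromethyl group and C6 carries one hydrogen. Those are the groups. Now the bonds. Two bonds form: C8-C7 and N4-C6. A ring of five atoms closes, running C8, N2, N4, C6, C7. C7-C6 is drawn triple on the left and double on the right. C8-N2 is drawn double on the left and single on the right. The one change between the members is phenyl against ethyl. It sits directly on C8, an atom that gains a bond.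

What would that change do? The forecaster reasoned that the phenyl ring would delocalize the negative character on C8 and leave that carbon less nucleophilic. It expected part of that conjugation to be given up as C8 turned pyramidal. Two alkyl groups on C8 should make that carbon a better nucleophile, and they should exact no penalty when it turns pyramidal. The forecaster concluded that the ethyl member would have the lower barrier, with the lost conjugation and the weaker nucleophile behind the gap.

The setting, unless another is named: electronic energy, ωB97M-V/def2-TZVP//B3LYP-D3(BJ)/def2-SVP, the gas phase, with a barrier measured from the separated molecules. The blind forecast that the ethyl member would have the lower barrier holds: the barrier in electronic energy above the separated molecules at ωB97M-V/def2-TZVP//B3LYP-D3(BJ)/def2-SVP in the gas phase for the ethyl member, 6.3 kcal/mol, is lower than that for the phenyl member, 9.8 kcal/mol. On the size of the gap, the blind forecast of 2.5 kcal/mol for the gap by which the ethyl member would lie below the other, both barriers taken in electronic energy above the separated molecules at ωB97M-V/def2-TZVP//B3LYP-D3(BJ)/def2-SVP in the gas phase, came out 1.0 kcal/mol too small, which counts as a hit. Going from phenyl to ethyl on C8, the barrier in electronic energy above the separated molecules at ωB97M-V/def2-TZVP//B3LYP-D3(BJ)/def2-SVP in the gas phase of the ethyl member lies 3.5 kcal/mol below that of the phenyl member.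

Now I open up each transition state. The changed group stands on C8. The bond I ask about now is C8-C7, and beside it N4-C6. The bond orders are of Wiberg's kind, in the IAO basis and the charges are IAO charges, at B3LYP-D3(BJ)/def2-SVP. C8-C7 and N4-C6 are about equally far along at the transition state of the phenyl member. At the transition state of the ethyl member, C8-C7 and N4-C6 are about equally far along.

Where does the saddle point stand on the path? The transition state is early in both members.

I set the two members side by side at the reacting atoms. The two members are about the same in the mean share of their change in bond order that the two forming bonds have made, the charge on C8, the charge on N4, the charge on C7, the charge on C6 and the synchronicity, all at the transition state.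

Where does each step end? Each closes the ring drawn on the right. The reaction energy in electronic energy between the separate, relaxed molecules of the two sides at ωB97M-V/def2-TZVP//B3LYP-D3(BJ)/def2-SVP in the gas phase for the ethyl member, -66.4 kcal/mol, is lower than that for the phenyl member, -57.8 kcal/mol.

One pair of barriers remains for me to read. The barrier in electronic energy above the separated molecules at B3LYP-D3(BJ)/def2-SVP in the gas phase for the phenyl member, 5.8 kcal/mol, is higher than that for the ethyl member, 2.2 kcal/mol.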